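The forecaster could see the drawn structures, the two bonds that change, the level and medium of the calculation, and what was asked of it. It could see no number from the calculation: no energy, no length, no charge, no orbital. It had the reaction `C[S:6]Cc1ccoc1.C[CH:7](C)[Br:1]>>C[S@@+:6](Cc1ccoc1)[CH:7](C)C.[Br-:1]` before it.

The step drawn here, read from left to right, is a bimolecular alkylation of a sulfide by an alkyl halide to a sulfonium salt.

Which atoms take part? Partner A is `C[S:6]Cc1ccoc1`, which bears S6, and partner B is `C[CH:7](C)[Br:1]`, which bears Br1 and C7. In partner A, S6 is joined to a methyl group and to a methylene group. That methylene group stands on a furan ring. In partner B, C7 carries two methyl groups, one hydrogen and Br1. On the product side S6 carries three carbon groups and a formal positive charge, and Br1 stands alone as the bromide anion. So S6-C7 forms and C7-Br1 breaks.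

What should the step cost? The forecaster reasoned that S6 would attack C7 from the backside. It expected neutral sulfur to attack more slowly than an anionic nucleophile would. The forecaster thought the two methyl groups on C7 would raise the barrier above that of a primary bromide. It judged that bromide would be a reasonably good leaving group. It also expected a cost for bringing two molecules together. The forecaster concluded that these features would give a free-energy barrier of one definite height.

How should the transition state look? The forecaster expected S6-C7 to be still long there, and it expected C7-Br1 to be stretched from its normal length. It reasoned that both bonds would stand partway through their change, and it concluded that the transition state would be central.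

How many stages does the calculation find? The path has a single stage, and its transition state has a single imaginary frequency of 288i cm-1. Of the stretching of the two forming and breaking bonds in the imaginary mode, S6-C7 makes up 55%, and of the stretching of the two forming and breaking bonds in the imaginary mode, C7-Br1 makes up 45%.

How long is S6-C7 at that saddle point? The sulfonium product carries an S6-C7 distance of 1.86 Å at the product end of the path, and the optimised saddle point has an S6-C7 distance of 2.69 Å at the transition state. The forecast of 2.50 Å for S6-C7 came out 0.19 Å too short.

What of the bond that breaks? Partner B enters the path with a C7-Br1 distance of 2.03 Å at the reactant end of the path, and the saddle point carries a C7-Br1 distance of 2.71 Å at the transition state. The forecast of 2.45 Å for C7-Br1 came out 0.26 Å too short.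

How far have the two bonds come? For this question, bond orders are Wiberg bond orders in the IAO basis and charges are IAO charges, at B3LYP-D3(BJ)/ma-def2-SVP (with p functions on hydrogen). The saddle point has a bond order of 0.28 for S6-C7 at the transition state and a bond order of 0.34 for C7-Br1. S6-C7 stands at 30% of its change in bond order, and C7-Br1 stands at 63% of its change in bond order. On average the two forming and breaking bonds stand at 46% of their change in bond order. The blind forecast that the transition state would be central holds: this is a central transition state.

Where does the charge go along the way? S6 starts with a charge of 0.03 e on S6 at the reactant end of the path and reaches a charge of 0.19 e on S6 at the transition state. Br1 starts with a charge of -0.19 e on Br1 at the reactant end of the path and reaches a charge of -0.73 e on Br1 at the transition state. Counted over the whole molecules, partner A has given up 0.23 e of charge at the transition state, and partner B has taken up 0.23 e of charge at the transition state. On the orbital side of the same question, the gap from the HOMO of partner B to the LUMO of partner A at B3LYP-D3(BJ)/ma-def2-SVP (with p functions on hydrogen), 7.5 eV, is larger than the gap from the HOMO of partner A to the LUMO of partner B at B3LYP-D3(BJ)/ma-def2-SVP (with p functions on hydrogen), 5.7 eV.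

What does it cost to bring the partners into this structure? Energies are given in free energy (low modes after Grimme, 1 M) at ωB97M-V/def2-TZVP//B3LYP-D3(BJ)/ma-def2-SVP (with p functions on hydrogen) in a conductor-like polarizable continuum model of acetonitrile, unless something else is named, and a barrier is counted from the separated molecules; the geometries were optimised in that medium too. A look at the two partners at the saddle point comes first. The electronic distortion energy of partner B at B3LYP-D3(BJ)/ma-def2-SVP (with p functions on hydrogen) in a conductor-like polarizable continuum model of acetonitrile, 21.4 kcal/mol, is larger than that of partner A, 0.4 kcal/mol. The 0.4 kcal/mol of electronic energy to distort partner A, the 21.4 kcal/mol of electronic energy to distort partner B and the electronic interaction energy of -10.5 kcal/mol between them add up to the barrier of 11.3 kcal/mol in electronic energy above the separated molecules at B3LYP-D3(BJ)/ma-def2-SVP (with p functions on hydrogen) in a conductor-like polarizable continuum model of acetonitrile.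

And the free energy of the step? Between the two sides of the drawn equation stands a reaction energy of 1.5 kcal/mol in free energy (low modes after Grimme, 1 M) between the separate, relaxed molecules of the two sides at ωB97M-V/def2-TZVP//B3LYP-D3(BJ)/ma-def2-SVP (with p functions on hydrogen) in a conductor-like polarizable continuum model of acetonitrile. The climb itself comes out as a barrier of 29.0 kcal/mol in free energy (low modes after Grimme, 1 M) above the separated molecules at ωB97M-V/def2-TZVP//B3LYP-D3(BJ)/ma-def2-SVP (with p functions on hydrogen) in a conductor-like polarizable continuum model of acetonitrile. The blind forecast of 24.0 kcal/mol for the barrier in free energy (low modes after Grimme, 1 M) above the separated molecules at ωB97M-V/def2-TZVP//B3LYP-D3(BJ)/ma-def2-SVP (with p functions on hydrogen) in a conductor-like polarizable continuum model of acetonitrile came out 5.0 kcal/mol too low.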